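In `COc1ccc([C@:7]2(C)[CH:2]=[CH:5][CH2:3][S:6]2(=O)=O)cc1>>COc1ccc(/[C:7](C)=[CH:2]\[CH:5]=[CH2:3])cc1.O=[S:6]=O`, the bonds that have to go are C7-S6 and C3-S6. Nothing new has to be joined; the four carbons of the ring rearrange their double bonds. C7-C2 rises to a double bond, C5-C3 rises to a double bond, and C2-C5 drops to a single bond. The five-membered ring of the reactant is made of S6, C7, C2, C5 and C3, and C7 carries the methyl group and the aryl ring with its methoxy group. S6 leaves with its two oxygens. The step drawn here, read from left to right, is a cheletropic loss of sulfur dioxide from a 3-sulfolene to a diene.

When I plan around a barrier, I want to remember that it always belongs to some level of theory. The saddle point and the minima on both sides were optimised at B3LYP-D3(BJ)/def2-SVP, and every other level in this text is a single point on those geometries. How high is the barrier at the geometry's own level? How far does the number differ from level to level? Does the reaction energy keep one sign throughout?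

Unless something else is named, an energy here is an electronic energy at B3LYP-D3(BJ)/def2-SVP in the gas phase, and a barrier is counted from the reactant at its lowest located minimum. The calculation gives a 17.1 kcal/mol barrier in electronic energy above the reactant at its lowest located minimum at B3LYP-D3(BJ)/def2-SVP in the gas phase. Between the ring and the products lies a reaction energy of 7.2 kcal/mol in electronic energy between the separate, relaxed molecules of the two sides at B3LYP-D3(BJ)/def2-SVP in the gas phase.

Next in line is B3LYP/def2-SVP, with the same basis set. This single point brings a 17.1 kcal/mol barrier in electronic energy above the reactant at its lowest located minimum at B3LYP/def2-SVP//B3LYP-D3(BJ)/def2-SVP in the gas phase. Its products stand at a reaction energy of -3.2 kcal/mol in electronic energy between the separate, relaxed molecules of the two sides at B3LYP/def2-SVP//B3LYP-D3(BJ)/def2-SVP in the gas phase. Set against B3LYP-D3(BJ)/def2-SVP, B3LYP/def2-SVP//B3LYP-D3(BJ)/def2-SVP moves the barrier, counted from the reactant at its lowest located minimum, by 0.1 kcal/mol, which counts as about the same, both in electronic energy in the gas phase.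

Now the basis set changes, in B3LYP-D3(BJ)/6-31G(d). There the result is an 18.8 kcal/mol barrier in electronic energy above the reactant at its lowest located minimum at B3LYP-D3(BJ)/6-31G(d)//B3LYP-D3(BJ)/def2-SVP in the gas phase. The products come out at a reaction energy of 8.8 kcal/mol in electronic energy between the separate, relaxed molecules of the two sides at B3LYP-D3(BJ)/6-31G(d)//B3LYP-D3(BJ)/def2-SVP in the gas phase. Set against B3LYP-D3(BJ)/def2-SVP, B3LYP-D3(BJ)/6-31G(d)//B3LYP-D3(BJ)/def2-SVP raises the barrier, counted from the reactant at its lowest located minimum, by 1.7 kcal/mol, both in electronic energy in the gas phase.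

A different functional now comes with a different basis set. Here stands a 28.3 kcal/mol barrier in electronic energy above the reactant at its lowest located minimum at PBE0-D3(BJ)/def2-TZVP//B3LYP-D3(BJ)/def2-SVP in the gas phase. The products lie at a reaction energy of 20.0 kcal/mol in electronic energy between the separate, relaxed molecules of the two sides at PBE0-D3(BJ)/def2-TZVP//B3LYP-D3(BJ)/def2-SVP in the gas phase. Set against B3LYP-D3(BJ)/def2-SVP, PBE0-D3(BJ)/def2-TZVP//B3LYP-D3(BJ)/def2-SVP raises the barrier, counted from the reactant at its lowest located minimum, by 11.2 kcal/mol, both in electronic energy in the gas phase.

Two levels remain. The first returns to the basis set of the geometry's own level. With it comes a 26.2 kcal/mol barrier in electronic energy above the reactant at its lowest located minimum at ωB97X-D/def2-SVP//B3LYP-D3(BJ)/def2-SVP in the gas phase. Beside that barrier stands a reaction energy of 10.5 kcal/mol in electronic energy between the separate, relaxed molecules of the two sides at ωB97X-D/def2-SVP//B3LYP-D3(BJ)/def2-SVP in the gas phase. Set against B3LYP-D3(BJ)/def2-SVP, ωB97X-D/def2-SVP//B3LYP-D3(BJ)/def2-SVP raises the barrier, counted from the reactant at its lowest located minimum, by 9.0 kcal/mol, both in electronic energy in the gas phase.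

The final level closes the round. This single point lands at a 31.2 kcal/mol barrier in electronic energy above the reactant at its lowest located minimum at ωB97M-V/def2-TZVP//B3LYP-D3(BJ)/def2-SVP in the gas phase. Its products sit at a reaction energy of 14.5 kcal/mol in electronic energy between the separate, relaxed molecules of the two sides at ωB97M-V/def2-TZVP//B3LYP-D3(BJ)/def2-SVP in the gas phase. Set against B3LYP-D3(BJ)/def2-SVP, ωB97M-V/def2-TZVP//B3LYP-D3(BJ)/def2-SVP raises the barrier, counted from the reactant at its lowest located minimum, by 14.0 kcal/mol, both in electronic energy in the gas phase.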